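At what point of its path does the saddle point of the step `O=[C:3]=[CH:6]Cl.COCC[CH:2]=[O:1]>>COCC[C@@H:2]1[C@@H:6](Cl)[C:3](=O)[O:1]1` lie, and where does that place the step among others of its class?

Two bonds have to be made, C6-C2 and C3-O1, and nothing has to be broken outright: C6-C3 drops to a single bond and C2-O1 drops to a single bond. As drawn, from left to right, this step is a [2+2] cycloaddition of a ketene with a carbonyl compound to a beta-lactone.

The ketene is `O=[C:3]=[CH:6]Cl`, a chloroketene. Its reacting atoms are C3 and C6, joined by a double bond. C3 holds one further atom, the ketene oxygen, to which it is also doubly bonded, and it carries no hydrogen. C6 carries a chlorine atom and one hydrogen.

The carbonyl compound is `COCC[CH:2]=[O:1]`, an aldehyde. Its reacting atoms are C2 and O1, joined by the carbonyl double bond. O1 carries nothing else. C2 carries one hydrogen and a chain that ends in a methoxy group, and two methylene groups lie between C2 and the ether oxygen of that chain.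

The new bonds fall at C6 and C3 on the ketene side and at C2 and O1 on the aldehyde side, so each partner contributes a pair of neighbouring atoms. The new bond C6-C2 joins the carbon that bears the chlorine to the former aldehyde carbon. It is a carbon-carbon bond. The new bond C3-O1 joins the ketene carbon that holds the oxygen to the former carbonyl oxygen. It is a carbon-oxygen bond.

The product `COCC[C@H:2]1[O:1][C:3](=O)[C@@H:6]1Cl` has a four-membered ring of three carbons and one oxygen. Around that ring the atoms run O1, C2, C6, C3 and back to O1. C3 keeps the ketene oxygen as a carbonyl group outside the ring, and C6 keeps its chlorine atom and its hydrogen. C2 keeps its hydrogen and the chain with the methoxy group. The chlorine atom and the chain therefore stand on neighbouring ring carbons. C2 and C6 are stereocentres in the product, each drawn with a defined configuration, and neither reactant has a stereocentre.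

Energies are electronic, at B3LYP-D3(BJ)/def2-SVP in the gas phase, counted from the complex of the two partners; how far a bond has come means the share made of its change in Wiberg bond order between the path's two ends. 18.4 kcal/mol is the barrier, -31.1 kcal/mol the reaction energy. The saddle point in numbers: C6-C2 2.38 Å (bond order 0.27) and C3-O1 1.72 Å (bond order 0.48). The 342 steps of its class, computed alike, have a median of 34% for how far the two forming bonds have come at the saddle point, and eight of ten lie between 29% and 41%; here it is 37% on the mean: this step lies inside that span. Halved at the median of their reaction energies, -30.7 kcal/mol, these steps show a median of 32% at the saddle points of the more downhill half and of 36% in the other half: 4 points apart, the more downhill half the less far along, but step by step the tie is weak (a correlation of +0.33 between reaction energy and progress; under +0.50): in this class the two halves do not part clearly; this step is of the more downhill half. Three classes, computed alike and ordered by their median reaction energies, each with that median and, behind it, the median of how far the bonds have come at its saddle points: a 1,3-dipolar cycloaddition of an azimine to an alkyne, 158 steps: -51.5 kcal/mol, 30%; this step's class, 342 steps: -30.7 kcal/mol, 34%; a Nazarov cyclisation, 34 steps: -2.8 kcal/mol, 45%. In this step's class the bonds have come within 7 points of the class's median in eight of ten or more of the steps: so much to allow for on a next step of the class.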